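Let us begin at the reactant end of the path, with both molecules whole on the board and every bond as it stands in the starting structures: `COC(=O)[CH:7]=[N+:9]=[N-:3].Clc1cccc(C[C:5]#[CH:8])c1>>COC(=O)[C@H:7]1[N:9]=[N:3][C:5](Cc2cccc(Cl)c2)=[CH:8]1`. As drawn, from left to right, this step is a 1,3-dipolar cycloaddition of a diazo compound to an alkyne.

Take the left-hand molecule. C7 carries one hydrogen and the ester group, and it is double-bonded to N9. N9 bears the formal plus charge and is double-bonded in turn to the terminal N3, which bears the formal minus charge. So we have a chain of three atoms, C7, N9 and N3, with a carbon at one end and a nitrogen at the other. Now the right-hand molecule. C8 is the terminal alkyne carbon with its hydrogen, triple-bonded to C5, and C5 carries the methylene group that leads to the chlorinated benzene ring.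

Reading across the arrow, we can see which bonds are involved. Two bonds form: C7-C8 and N3-C5. They close a ring of five atoms. That ring runs C7, N9, N3, C5, C8. C7-N9 drops to a single bond. C8-C5 is drawn triple in the right-hand molecule and double in the ring.

We need two conventions for the walk along the path. By bond order is meant the Wiberg bond order in the IAO basis, by charge the IAO charge. What follows is electronic energy at B3LYP-D3(BJ)/def2-SVP in the gas phase, with each barrier counted from the complex of the two partners, wherever nothing else is named.

We look at the pairs C7 and C8, N3 and C5, where the two new bonds are to stand. In the calculation, 4% into the stretch of the path in which the bonds change, the electronic energy at B3LYP-D3(BJ)/def2-SVP in the gas phase stands at 12.8 kcal/mol above the complex of the two partners; C7-C8 is 2.52 Å long (bond order 0.07), N3-C5 is 2.55 Å long (0.06).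

Where on the path does the transition state lie? The transition state lies at 32% of the stretch of the path in which the bonds change. How high does it stand? The calculation gives a barrier of 21.2 kcal/mol in electronic energy above the complex of the two partners at B3LYP-D3(BJ)/def2-SVP in the gas phase. Right beside it we place a barrier of 23.4 kcal/mol in electronic energy above the complex of the two partners at ωB97M-V/def2-TZVP//B3LYP-D3(BJ)/def2-SVP in the gas phase. How far have the two forming bonds come at that saddle point? Early or late is judged here by the bond orders: on average the two forming bonds have come 29% of their way at the transition state (early under 40%, late over 60%), which makes it early; the place on the way, in per cent of the stretch, is a second measure. The path has a single stage.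

We return to the atoms C7, C8, N3 and C5 on the other side of the saddle point. On the computed path, 74% into the stretch of the path in which the bonds change, the electronic energy at B3LYP-D3(BJ)/def2-SVP in the gas phase stands at 9.3 kcal/mol below the complex of the two partners; C7-C8 is 1.69 Å long (bond order 0.88), N3-C5 is 1.86 Å long (0.76). The path goes on beyond the point at 74% of that stretch: the energy there is still 30.5 kcal/mol above the minimum at the product end of the path. The step as drawn has a -39.8 kcal/mol reaction energy in electronic energy between the minima at the two ends of the path at B3LYP-D3(BJ)/def2-SVP in the gas phase.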